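Two bonds have to be made in `CC(=O)/[CH:1]=[N+:9](/C)[O-:8].FC(F)(F)C(F)(F)[CH:6]=[CH2:4]>>CC(=O)[C@H:1]1[N:9](C)[O:8][C@@H:6](C(F)(F)C(F)(F)F)[CH2:4]1`: C1-C4 and O8-C6 are the new bonds. On the drawing C1-N9 drops to a single bond, and C4-C6 drops to a single bond. C1 carries the carbonyl group, N9 carries a methyl group and C6 carries the pentafluoroethyl group, while C4 is the methylene end of the alkene. The drawn product holds a ring of five atoms: C1, N9, O8, C6 and C4.

The step drawn here, read from left to right, is a 1,3-dipolar cycloaddition of a nitrone to an alkene.

Where do the structures of this step come from? The saddle point and the minima on both sides were optimised at B3LYP-D3(BJ)/def2-SVP, and each other level named below is a single point on those geometries. At the saddle point the reacting atoms form a ring of five atoms, and the transition state is exo, with the carbonyl group on C1 s-trans to the C1-N9 double bond.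

Two things stay open: how high the barrier stands, and how far its number differs from level to level.

What are the barrier and the reaction energy at the level of the geometry? The setting, unless another is named: electronic energy, B3LYP-D3(BJ)/def2-SVP, the gas phase; a barrier is measured from the separated molecules. The calculation arrives at a barrier of 6.3 kcal/mol in electronic energy above the separated molecules at B3LYP-D3(BJ)/def2-SVP in the gas phase. For the whole step it has a -30.1 kcal/mol reaction energy in electronic energy between the separate, relaxed molecules of the two sides at B3LYP-D3(BJ)/def2-SVP in the gas phase.

What do the two numbers become at PBE0-D3(BJ)/def2-SVP, which keeps the basis set and brings another functional? This single point comes out at a barrier of 5.2 kcal/mol in electronic energy above the separated molecules at PBE0-D3(BJ)/def2-SVP//B3LYP-D3(BJ)/def2-SVP in the gas phase. Beside it stands a -37.5 kcal/mol reaction energy in electronic energy between the separate, relaxed molecules of the two sides at PBE0-D3(BJ)/def2-SVP//B3LYP-D3(BJ)/def2-SVP in the gas phase. Set against B3LYP-D3(BJ)/def2-SVP, PBE0-D3(BJ)/def2-SVP//B3LYP-D3(BJ)/def2-SVP lowers the barrier, counted from the separated molecules, by 1.1 kcal/mol, both in electronic energy in the gas phase.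

Next comes ωB97X-D/def2-TZVP, where the functional and the basis set both differ from those of the geometry's level. What does it make of the step? Its single point returns a barrier of 15.3 kcal/mol in electronic energy above the separated molecules at ωB97X-D/def2-TZVP//B3LYP-D3(BJ)/def2-SVP in the gas phase. For the two sides of the reaction there is a -29.6 kcal/mol reaction energy in electronic energy between the separate, relaxed molecules of the two sides at ωB97X-D/def2-TZVP//B3LYP-D3(BJ)/def2-SVP in the gas phase. Set against B3LYP-D3(BJ)/def2-SVP, ωB97X-D/def2-TZVP//B3LYP-D3(BJ)/def2-SVP raises the barrier, counted from the separated molecules, by 9.0 kcal/mol, both in electronic energy in the gas phase.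

One level remains, M06-2X/6-311+G(d,p), with a functional and a basis set of its own. Which barrier and which reaction energy belong to it? Computed on those geometries, the step has a barrier of 10.4 kcal/mol in electronic energy above the separated molecules at M06-2X/6-311+G(d,p)//B3LYP-D3(BJ)/def2-SVP in the gas phase. With that goes a -35.0 kcal/mol reaction energy in electronic energy between the separate, relaxed molecules of the two sides at M06-2X/6-311+G(d,p)//B3LYP-D3(BJ)/def2-SVP in the gas phase. Set against B3LYP-D3(BJ)/def2-SVP, M06-2X/6-311+G(d,p)//B3LYP-D3(BJ)/def2-SVP raises the barrier, counted from the separated molecules, by 4.1 kcal/mol, both in electronic energy in the gas phase.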